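How high is the barrier for the saturated ring in this molecule to move? We put the drawing on the board: `n1c([c:7]([CH:6]2[CH2:5][CH2:2][O:4][CH2:3][CH2:1]2)ccc1)Oc1ccc(cc1)C(=O)c1nc2c([nH]1)cccc2`. No bond forms or breaks: this is a tetrahydropyran ring moving out of its chair. We trace its atoms in order, C5-C2-O4-C3-C1-C6, and the ring closes through the bond from C6 back to C5. A neural network potential named OrbMol v2 supplied both energies and geometries. Now we read outward from the ring. C6 carries the sole substituent, a bond to C7 of a pyridine, and O4 stands across the ring from C6. The carbons C2 and C3 flank the oxygen, while C1 and C5 flank C6, and all four of these carbons carry hydrogens alone. Beside C7, the pyridine carbon that also bonds to the ring nitrogen bears an ether oxygen. That oxygen leads to a benzene ring, and at the opposite end of this benzene ring sits a ketone. The carbonyl carbon of the ketone joins the benzimidazole at the carbon between its nitrogens, and one of those nitrogens carries a hydrogen. The drawing leaves some things open. Where does C7 stand on the chair? What shape does the ring take next? How much pucker does the ring carry at each point? C7 on C6 is equatorial in the starting chair. A chair stands at the start and a twist-boat at the end. The total pucker of the ring reads 0.60 Å at the saddle point, against 0.57 Å in the chair and 0.78 Å in the twist-boat. We turn now to the energies. Energies are gas-phase electronic energy, measured from the starting form. The path from the chair to the twist-boat climbs through a saddle point 10.6 kcal/mol above the start. The barrier comes from a single starting conformer. The second minimum sits 5.0 kcal/mol above the first, and the twist-boat sits behind 5.6 kcal/mol for the reverse step. The potential imitates ωB97M-V with def2-TZVPD. Our walk on the board covers this step alone, from the chair to the twist-boat. Other ways out of this chair, and the other chair, were not computed.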